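`CCC/[C:9](C)=[S+:5]/[O-:3].FC(F)(F)OC[C:7]#[CH:4]`

We begin at the board with the ring of five reacting atoms in which the bonds change: C9, S5, O3, C7 and C4. Here is the step as drawn: `CCC/[C:9](C)=[S+:5]/[O-:3].FC(F)(F)OC[C:7]#[CH:4]>>CCC[C@:9]1(C)[S:5][O:3][C:7](COC(F)(F)F)=[CH:4]1`. The step drawn here, read from left to right, is a 1,3-dipolar cycloaddition of a sulfine (a thiocarbonyl oxide) to an alkyne. Take the left-hand partner. C9 carries a propyl chain and a methyl group and is double-bonded to S5. S5 bears the positive formal charge, and O3, bonded to S5 alone, bears the negative one. In the right-hand partner C7 and C4 share a triple bond. C4 carries a hydrogen, and C7 carries a methylene group that leads through an oxygen to the trifluoromethyl group.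

Now we read across the arrow. Two bonds form, C9-C4 and O3-C7. C9-S5 drops to a single bond. C4 and C7 are drawn with a double bond in the ring on the right. In that drawing O3 has two neighbours, S5 and C7, and C9 has four: S5, C4, the methyl group and the propyl chain. C4 keeps its hydrogen, and the trifluoromethyl group stands outside the ring.

We need two conventions before we go along the path. For the energies, barriers are counted from the complex of the two partners; unless something else is named they are given in electronic energy, in the gas phase, at B3LYP-D3(BJ)/def2-SVP. For the bonds, the bond orders are of Wiberg's kind, in the IAO basis and the charges are IAO charges.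

Now we look at C9-C4 and O3-C7 along the path: 4% into the stretch of the path in which the bonds change, the electronic energy at B3LYP-D3(BJ)/def2-SVP in the gas phase stands at 11.2 kcal/mol above the complex of the two partners; C9-C4 is 2.57 Å long (bond order 0.07), O3-C7 is 2.54 Å long (0.06). How high is the climb from the complex of the two partners? The calculation gives a barrier of 19.0 kcal/mol in electronic energy above the complex of the two partners at B3LYP-D3(BJ)/def2-SVP in the gas phase. Beside it stands a barrier of 26.7 kcal/mol in electronic energy above the complex of the two partners at ωB97M-V/def2-TZVP//B3LYP-D3(BJ)/def2-SVP in the gas phase. Where does the transition state lie? The transition state comes at 37% of the stretch of the path in which the bonds change. Judged by how far the bond changes have come, the transition state is early. The path has a single stage.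

Then we read C9-C4 and O3-C7 once more: 49% into the stretch of the path in which the bonds change, the electronic energy at B3LYP-D3(BJ)/def2-SVP in the gas phase stands at 16.7 kcal/mol above the complex of the two partners; C9-C4 is 2.00 Å long (bond order 0.57), O3-C7 is 2.09 Å long (0.41). The point at 49% of that stretch is not the path's end: its energy stands 69.7 kcal/mol above the minimum at the product end of the path. The step has a reaction energy of -53.0 kcal/mol in electronic energy between the minima at the two ends of the path at B3LYP-D3(BJ)/def2-SVP in the gas phase. The def2-SVP basis is too small for the bonds of oxidised sulfur. B3LYP-D3(BJ)/def2-SVP puts this step's reaction energy too low: on the same geometries ωB97M-V/def2-TZVP gives -44.2 kcal/mol.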